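Take nothing on trust, the drawing included. At the reactant end of the path stands `C[C@@H:1]([CH:7]=O)[C@@H:8](C)[CH:6]=O`. Read it atom by atom: C1 carries a methyl group, a hydrogen and the formyl carbon C7; C8 carries a methyl group, a hydrogen and the formyl carbon C6; and C1 and C8 are bonded to each other. The chain of four carbons runs C7, C1, C8, C6, with a formyl group at either end.

The change to be examined is `C[C@@H:1]([CH:7]=O)[C@@H:8](C)[CH:6]=O>>C[C@H:1]([CH:6]=O)[C@H:8](C)[CH:7]=O`. Now check the right-hand side just as closely. C6 sits on C1 and C7 sits on C8, so the two formyl groups have changed places between the two inner carbons. The methyl groups stay where they were, on C1 and on C8, and each carbon-oxygen double bond is drawn unchanged on both sides. Four bonds carry the whole story: C8-C6 breaks, C1-C7 breaks, C8-C7 forms, C1-C6 forms.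

Two conventions come in at this point. The level is B3LYP-D3(BJ)/def2-SVP in the gas phase and the energies are given in electronic energy, unless something else is named; a barrier is counted from the minimum at the reactant end of the path. By bond order is meant the Wiberg bond order in the IAO basis.

Do the two new bonds, C1-C6 and C8-C7, move as a pair, or does one run off alone? Along the path C1-C6 and C8-C7 change together. And the two that break, are they any different? Along the path C8-C6 and C1-C7 change together. The path runs in one stage.

Where, then, does the transition state sit on that path? The transition state lies at 49% of the stretch of the path in which the bonds change. What do the four bonds around C1 and C8 look like at that spot? 49% into the stretch of the path in which the bonds change, the electronic energy at B3LYP-D3(BJ)/def2-SVP in the gas phase stands at 86.7 kcal/mol above the minimum at the reactant end of the path; C8-C7 is 1.71 Å long (bond order 0.59), C1-C6 is 1.71 Å long (0.59), C8-C6 is 1.70 Å long (0.60), C1-C7 is 1.70 Å long (0.60). How far have those four bonds come as a set? The four forming and breaking bonds have made 50% of their change in bond order at the transition state, on average: by that measure (under 40% early, over 60% late) it is central; where it lies on the way, in per cent of the stretch, is another measure.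

And how high is that summit, counted honestly? The calculation gives an 86.7 kcal/mol barrier in electronic energy above the minimum at the reactant end of the path at B3LYP-D3(BJ)/def2-SVP in the gas phase. Beside it stands an 89.2 kcal/mol barrier in electronic energy above the minimum at the reactant end of the path at ωB97M-V/def2-TZVP//B3LYP-D3(BJ)/def2-SVP in the gas phase.

One more check, on the far side of the summit: what is left of C8-C6 and C1-C7, and what stands of C8-C7 and C1-C6? 96% into the stretch of the path in which the bonds change, the electronic energy at B3LYP-D3(BJ)/def2-SVP in the gas phase stands at 37.9 kcal/mol above the minimum at the reactant end of the path; C8-C7 is 1.48 Å long (bond order 0.98), C1-C6 is 1.48 Å long (0.98), C8-C6 is 2.03 Å long (0.14), C1-C7 is 2.03 Å long (0.14). The point at 96% of that stretch is not the path's end: its energy stands 37.9 kcal/mol above the minimum at the product end of the path. Over the whole path the calculation finds a reaction energy of 0.0 kcal/mol in electronic energy between the minima at the two ends of the path at B3LYP-D3(BJ)/def2-SVP in the gas phase.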